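What has to change for `[CH2:5]=[CH:6][O:4][CH2:1]/[CH:3]=[CH:7]/C(=O)CC` to become `[CH2:1]=[CH:3][C@H:7]([CH2:5][CH:6]=[O:4])C(=O)CC`? One new bond, C5-C7, forms. One old bond, O4-C1, breaks. Around them the drawn structures show four further changes. C6-O4 rises to a double bond, and C1-C3 rises to a double bond. C5-C6 drops to a single bond, and C3-C7 drops to a single bond. With labels, the step is `CCC(=O)/[CH:7]=[CH:3]/[CH2:1][O:4][CH:6]=[CH2:5]>>CCC(=O)[C@@H:7]([CH2:5][CH:6]=[O:4])[CH:3]=[CH2:1]`.

What shape does the molecule take where these changes meet? At the saddle point the reacting atoms form a ring of six atoms, a chair, with the ketone carbonyl group s-cis to the C3-C7 bond. The geometry was optimised at B3LYP-D3(BJ)/def2-SVP in the gas phase, and so were the minima on both sides. Every other level named below is a single point on those geometries.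

How high is the barrier, and counted from where? A convention must be fixed before any energy is quoted: what follows is electronic energy at B3LYP-D3(BJ)/def2-SVP in the gas phase wherever nothing else is named, with each barrier counted from the reactant at its lowest located minimum. At the geometry's own level the calculation finds a barrier of 29.2 kcal/mol in electronic energy above the reactant at its lowest located minimum at B3LYP-D3(BJ)/def2-SVP in the gas phase. Where does the product lie? The same level yields a reaction energy of -15.0 kcal/mol in electronic energy between the separate, relaxed molecules of the two sides at B3LYP-D3(BJ)/def2-SVP in the gas phase.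

A sceptic now asks what a barrier means when only one level has spoken. What comes out when the dispersion term is left away and the basis set is kept? On those geometries the result is a barrier of 33.3 kcal/mol in electronic energy above the reactant at its lowest located minimum at B3LYP/def2-SVP//B3LYP-D3(BJ)/def2-SVP in the gas phase. As for the shift, set against B3LYP-D3(BJ)/def2-SVP, B3LYP/def2-SVP//B3LYP-D3(BJ)/def2-SVP raises the barrier, counted from the reactant at its lowest located minimum, by 4.1 kcal/mol, both in electronic energy in the gas phase.

And with the other small basis set, again with the dispersion term left away? Here the answer is a barrier of 31.0 kcal/mol in electronic energy above the reactant at its lowest located minimum at B3LYP/6-31G(d)//B3LYP-D3(BJ)/def2-SVP in the gas phase, and set against B3LYP-D3(BJ)/def2-SVP, B3LYP/6-31G(d)//B3LYP-D3(BJ)/def2-SVP raises the barrier, counted from the reactant at its lowest located minimum, by 1.8 kcal/mol, both in electronic energy in the gas phase.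

What if the dispersion term is put back with that basis set? This level has a barrier of 26.9 kcal/mol in electronic energy above the reactant at its lowest located minimum at B3LYP-D3(BJ)/6-31G(d)//B3LYP-D3(BJ)/def2-SVP in the gas phase. Set against B3LYP-D3(BJ)/def2-SVP, B3LYP-D3(BJ)/6-31G(d)//B3LYP-D3(BJ)/def2-SVP lowers the barrier, counted from the reactant at its lowest located minimum, by 2.2 kcal/mol, both in electronic energy in the gas phase.

What does the triple-zeta basis set say? Set against B3LYP-D3(BJ)/def2-SVP, B3LYP-D3(BJ)/def2-TZVP//B3LYP-D3(BJ)/def2-SVP lowers the barrier, counted from the reactant at its lowest located minimum, by 1.7 kcal/mol, both in electronic energy in the gas phase.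

One level remains, with another functional. Set against B3LYP-D3(BJ)/def2-SVP, M06-2X/def2-TZVP//B3LYP-D3(BJ)/def2-SVP raises the barrier, counted from the reactant at its lowest located minimum, by 6.6 kcal/mol, both in electronic energy in the gas phase.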